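Start with what the forecaster could see, and what not. It could see the structures, the bonds that change, the level, the medium and the question asked. It could see no number of the calculation. You begin from the same place, so here is the step as drawn: `Clc1cccc([N:8]=[N+:3]=[N-:5])c1.C/[CH:7]=[CH:6]/[N+](=O)[O-]>>C[C@@H:7]1[N:5]=[N:3][N:8](c2cccc(Cl)c2)[C@H:6]1[N+](=O)[O-]`.

The step drawn here, read from left to right, is a 1,3-dipolar cycloaddition of an azide to an alkene. Partner A is `[N-:5]=[N+:3]=[N:8]c1cccc(Cl)c1`, which bears N3, N5 and N8, and partner B is `C/[CH:7]=[CH:6]/[N+](=O)[O-]`, which bears C6 and C7.

Read the labels with care, class. N8 carries the chlorinated aryl ring and N5 is the terminal nitrogen of the chain. C6 bears the nitro group and C7 bears the methyl group. Which bonds must form? N8-C6 forms and N5-C7 forms, and the product has a ring of five atoms: N3, N5, C7, C6 and N8.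

Now follow the forecaster. It reasoned that the nitro group would drain electron density from the double bond. It concluded that partner B should be the electrophile and partner A the nucleophile. What would that mean for the two new bonds? The forecaster mistakenly expected N5 to carry the largest coefficient of the highest filled orbital of partner A, though in an azide that coefficient is larger on the substituted nitrogen, here N8. It expected C7 to carry the largest coefficient of the lowest empty orbital of partner B. On those grounds N5-C7 should be the shorter of the two forming bonds and N8-C6 the longer. The forecaster guessed a length for each of them. The chlorine was thought by the forecaster to be a mild withdrawer that would raise the barrier a little. The methyl group on C7 was expected to push the barrier up as well. The forecaster guessed a figure for the barrier from these considerations. And the look of the transition state? The forecaster pictured partly formed bonds, with both partners still largely intact. It concluded that the transition state would be central.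

Now you can open the calculation and take the questions one by one. How high is the climb? For the energies, here the level is ωB97X-D/def2-TZVP//B3LYP-D3(BJ)/def2-SVP in the gas phase, energies are told in enthalpy and a barrier is measured from the complex of the two partners, save where something else is named. Keeping the structures of the saddle point and of the minima on both sides as B3LYP-D3(BJ)/def2-SVP gave them, the barrier in enthalpy above the complex of the two partners in the gas phase is 22.5 kcal/mol at B3LYP-D3(BJ)/def2-SVP, 18.2 kcal/mol at B3LYP/6-31G(d), 27.1 kcal/mol at M06-2X/6-311+G(d,p), 21.9 kcal/mol at PBE0-D3(BJ)/def2-TZVP and 27.5 kcal/mol at ωB97X-D/def2-TZVP. The blind forecast of 18.5 kcal/mol for the barrier in enthalpy above the complex of the two partners at ωB97X-D/def2-TZVP//B3LYP-D3(BJ)/def2-SVP in the gas phase lies 9.0 kcal/mol under the calculated value.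

And where does the path end? The calculation assigns the step a -19.4 kcal/mol reaction energy between the minima at the two ends of the path, in enthalpy at ωB97X-D/def2-TZVP//B3LYP-D3(BJ)/def2-SVP in the gas phase. The path has a single stage.

Next, go to the saddle point and look at the new bonds. The optimised structure has N8-C6 measuring 2.12 Å at the transition state. The forecast of 2.35 Å for N8-C6 is 0.23 Å longer than the calculated value. Now take the other forming bond, where the same structure has N5-C7 measuring 2.02 Å. As for this distance, the forecast of 2.15 Å for N5-C7 is 0.13 Å longer than the calculated value and counts as a hit. For scale, the ring at the far end has N8-C6 measuring 1.42 Å at the product end of the path and N5-C7 measuring 1.48 Å.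

What, then, of the look of the transition state? The charges are IAO charges and the bond orders are of Wiberg's kind, in the IAO basis, at B3LYP-D3(BJ)/def2-SVP. Begin with the atoms. On N8 you find a charge of -0.25 e on N8 at the reactant end of the path and then a charge of -0.16 e on N8 at the transition state. On C7 you find a charge of -0.06 e on C7 at the reactant end of the path and then a charge of -0.10 e on C7 at the transition state.

Then come the bonds. The two new links stand at a bond order of 0.33 for N8-C6 and a bond order of 0.43 for N5-C7. Inside the two partners, the calculation has a bond order of 1.40 for N8-N3, a bond order of 1.44 for C6-C7 and a bond order of 2.06 for N5-N3. How far have the new links come? N8-C6 has made 32% of its change in bond order, and N5-C7 has made 43% of its change in bond order. The two forming bonds have made 38% of their change in bond order on average. The blind forecast that the transition state would be central does not hold: this is an early transition state.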